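As drawn, `C[N:5]=[N+:1]=[N-:3].FC(F)(F)[C:8]#[N:9]>>C[n:5]1[n:1][n:3][n:9][c:8]1C(F)(F)F` places a methyl group on N5, at one end of the azide chain N5-N1-N3, and a trifluoromethyl group on C8, the carbon of the cyano group, whose other atom is N9. N1 carries the formal positive charge and N3 the formal negative charge. N5-C8 and N3-N9 are the two new bonds. The drawn product carries a ring of five atoms, four of them nitrogen and one carbon. The step drawn here, read from left to right, is a 1,3-dipolar cycloaddition of an organic azide to a nitrile.

How high is the saddle point on the way to that ring? And what becomes of that height when the kind of energy or the zero of the count is changed?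

For this discussion, unless something else is named, an energy here is an electronic energy at ωB97M-V/def2-TZVP on geometries from B3LYP-D3(BJ)/def2-SVP in the gas phase, and a barrier is counted from the separated molecules. On that footing the step has a barrier of 17.7 kcal/mol in electronic energy above the separated molecules at ωB97M-V/def2-TZVP//B3LYP-D3(BJ)/def2-SVP in the gas phase. Zero-point energy comes in next, and the step then shows a barrier of 18.7 kcal/mol in electronic energy with zero-point energy above the separated molecules at ωB97M-V/def2-TZVP//B3LYP-D3(BJ)/def2-SVP in the gas phase. The quantity that comes next is the heat taken up at constant pressure in passing from the starting species to the transition state. For this quantity the calculation finds a barrier of 18.1 kcal/mol in enthalpy above the separated molecules at ωB97M-V/def2-TZVP//B3LYP-D3(BJ)/def2-SVP in the gas phase. Free energy in its harmonic form gives a barrier of 30.3 kcal/mol in free energy (harmonic, 1 atm) above the separated molecules at ωB97M-V/def2-TZVP//B3LYP-D3(BJ)/def2-SVP in the gas phase. With the low modes treated after Grimme, the same saddle point carries a barrier of 30.9 kcal/mol in free energy (low modes after Grimme, 1 atm) above the separated molecules at ωB97M-V/def2-TZVP//B3LYP-D3(BJ)/def2-SVP in the gas phase. A change of standard state yields a barrier of 28.4 kcal/mol in free energy (harmonic, 1 M) above the separated molecules at ωB97M-V/def2-TZVP//B3LYP-D3(BJ)/def2-SVP in the gas phase. With the Grimme treatment of low modes, that change yields a barrier of 29.0 kcal/mol in free energy (low modes after Grimme, 1 M) above the separated molecules at ωB97M-V/def2-TZVP//B3LYP-D3(BJ)/def2-SVP in the gas phase.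

Every count so far has begun at the separated molecules. From where else can it begin? The two partners also form a complex, and the step, counted from there, has a barrier of 21.5 kcal/mol in electronic energy above the complex of the two partners at ωB97M-V/def2-TZVP//B3LYP-D3(BJ)/def2-SVP in the gas phase. The same complex serves as the zero for a barrier of 23.9 kcal/mol in free energy (low modes after Grimme, 1 atm) above the complex of the two partners at ωB97M-V/def2-TZVP//B3LYP-D3(BJ)/def2-SVP in the gas phase.

How far apart do the two zeros lie? In the calculation, counted from the complex of the two partners the barrier in electronic energy at B3LYP-D3(BJ)/def2-SVP in the gas phase is 5.3 kcal/mol higher than counted from the separated molecules. Keep basis-set superposition in mind: with a double-zeta basis, partners that sit close use each other's basis functions, so the complex and the saddle point both come out a few kcal/mol too low relative to the separated molecules.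

Where does the step lead? The path ends at the ring of `Cn1nnnc1C(F)(F)F`. The step has a -37.4 kcal/mol reaction energy in electronic energy between the minima at the two ends of the path at ωB97M-V/def2-TZVP//B3LYP-D3(BJ)/def2-SVP in the gas phase. The calculation also reports a -34.4 kcal/mol reaction energy in electronic energy between the minima at the two ends of the path at B3LYP-D3(BJ)/def2-SVP in the gas phase.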